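On the drawing, the groups on and next to the reacting atoms can be read straight off: `C[CH:5]=[CH2:3].C[C:4](O)([OH:1])[CH3:6]>>C[C:4](O)=[O:1].C[CH:5]([CH3:3])[CH3:6]`. A class means here the same pattern of bonds that form, break or change their order, between the same elements; its members are steps of two public data sets, computed anew.

The left-hand molecule is propene. Its double bond joins C5 and C3. C3 is the methylene end, with two hydrogens and a bond to C5, and C5 carries one hydrogen and the methyl group of propene. The right-hand molecule is propane-2,2-diol, the hydrate of acetone. Its central carbon, C4, carries two hydroxyl groups and two methyl groups. One hydroxyl group reacts: O1 with its hydrogen H1. The other hydroxyl group stays on C4 and carries no label. One methyl group reacts too, the one with C6 as its carbon, and the other stays on C4. Both molecules are neutral as drawn, and neither holds a ring.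

Two bonds form and two break. H1 moves from oxygen to carbon: the H1-O1 bond breaks and the C3-H1 bond forms. The methyl group moves from one carbon to another: the C6-C4 bond breaks and the C5-C6 bond forms. The C4-O1 bond rises to a double bond, and the C5-C3 bond drops to a single bond. At the saddle point the reacting atoms C3, C5, C6, C4, O1 and H1 form a ring of six atoms. The products are acetic acid, where C4 bears the doubly bonded O1, the hydroxyl group and a methyl group, and isobutane, where C5 bears three methyl groups and one hydrogen.

Gas phase, electronic energies, barriers from the separated molecules; the geometries come from B3LYP-D3(BJ)/def2-SVP. This step's barrier is 78.9 kcal/mol at B3LYP/def2-SVP and 72.4 kcal/mol at B3LYP-D3(BJ)/def2-SVP: it moves by -6.5 kcal/mol. Of its class 68 steps are computed alike: for them that move has a median of -6.6 kcal/mol, and eight of ten lie between -8.1 kcal/mol and -5.6 kcal/mol: this step lies inside that span. The barrier at B3LYP/def2-SVP with the class's median added came within 1.5 kcal/mol of the barrier at B3LYP-D3(BJ)/def2-SVP in eight of ten or more of these steps: allow for as much on a next step of the class. For this step the sum is 72.3 kcal/mol and the barrier at B3LYP-D3(BJ)/def2-SVP 72.4 kcal/mol: 0.1 kcal/mol apart, within the allowance; with nothing added the two barriers lie 6.5 kcal/mol apart; this step is itself among the 68 steps counted.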